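`C[C:4]#[N+:8][N-:3]c1ccc(F)cc1.N#CC[N:7]=[CH2:2]`

On the left of the drawing, a methyl group sits on C4 and a fluorophenyl group on N3, with N8 between the two. N8 carries the positive formal charge, N3 carries the negative one, and C4 is tied to N8 by a triple bond. On the right, a cyanomethyl group sits on N7, and C2 is a methylene end, joined to N7 by a double bond. The whole change as drawn is `C[C:4]#[N+:8][N-:3]c1ccc(F)cc1.N#CC[N:7]=[CH2:2]>>C[C:4]1=[N:8][N:3](c2ccc(F)cc2)[CH2:2][N:7]1CC#N`.

Read across the arrow, C4 gains a bond to N7 and N3 gains a bond to C2. Two bonds form, C4-N7 and N3-C2. The ring that closes holds five atoms: C4, N8, N3, C2 and N7. C4-N8, a triple bond on the left, stands as a double bond in the ring, and N7-C2 drops to a single bond. Both formal charges are gone on the right. The fluorophenyl group stays on N3, the cyanomethyl group stays on N7 and the methyl group stays on C4, each now on a ring atom.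

The step drawn here, read from left to right, is a 1,3-dipolar cycloaddition of a nitrile imine to an imine.

Any answer along this path needs a convention for its energies and its bonds. Unless something else is named, barriers are counted from the complex of the two partners and given in electronic energy, in the gas phase, at B3LYP-D3(BJ)/def2-SVP. In the same way, bond orders are Wiberg bond orders in the IAO basis and charges are IAO charges.

Where on the path does the transition state lie? The transition state lies at 31% of the stretch of the path in which the bonds change. The atoms to watch at that point are C4 and N7 on one side of the forming ring, N3 and C2 on the other: at 31% of the stretch of the path in which the bonds change, the electronic energy at B3LYP-D3(BJ)/def2-SVP in the gas phase is 8.9 kcal/mol above the complex of the two partners, with C4-N7 at 2.16 Å (bond order 0.27), N3-C2 at 2.31 Å (0.24).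

How high is the climb to that point, counted at each of the two levels? The calculation gives a barrier of 8.9 kcal/mol at B3LYP-D3(BJ)/def2-SVP in the gas phase, in electronic energy, above the complex of the two partners and a barrier of 10.7 kcal/mol at ωB97M-V/def2-TZVP//B3LYP-D3(BJ)/def2-SVP in the gas phase, in electronic energy, above the complex of the two partners.

How far have the two forming bonds come at the transition state, taken as a pair? The two forming bonds have made 24% of their change in bond order at the transition state, on average: by that measure (under 40% early, over 60% late) it is early; where it lies on the way, in per cent of the stretch, is another measure. The path runs in one stage.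

Where do C4, N7, N3 and C2 stand towards the close of the stretch in which the bonds change? At 97% of the stretch of the path in which the bonds change, the electronic energy at B3LYP-D3(BJ)/def2-SVP in the gas phase is 36.6 kcal/mol below the complex of the two partners, with C4-N7 at 1.45 Å (bond order 1.01), N3-C2 at 1.48 Å (0.96).

The point at 97% of that stretch is not the path's end: its energy stands 11.5 kcal/mol above the minimum at the product end of the path. The calculation puts the whole step at a reaction energy of -48.1 kcal/mol at B3LYP-D3(BJ)/def2-SVP in the gas phase, in electronic energy, between the minima at the two ends of the path.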